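What barrier does this boron shift have, and what should I allow for on a next step of the same kind?

Let us read the structures before any energy comes in: `CC[C:4](=[O:6])[CH2:2][B:3](OC)OC>>CC[C:4]([O:6][B:3](OC)OC)=[CH2:2]`. Begin at C4, the carbonyl carbon. It carries a double bond to O6, an ethyl group and the methylene carbon C2. O6 is bonded to C4 alone. C2 bears two hydrogens and is bonded to C4 and to the boron atom B3. B3 carries two methoxy groups, so the third substituent on boron is C2, and the reactant has boron bonded to two oxygens and one carbon. The chain that matters runs B3, C2, C4, O6, with boron at one end and the carbonyl oxygen at the other. Neither molecule has a ring, and no atom carries a formal charge as drawn.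

The step drawn here, read from left to right, is a 1,3-shift of boron from carbon to oxygen in an alpha-boryl ketone.

Boron changes its partner at the two ends of that chain: B3-C2 breaks and B3-O6 forms. Between those two ends, C2-C4 rises to a double bond and C4-O6 drops to a single bond. The ethyl group stays on C4, and both methoxy groups stay on B3. New in the product are a terminal carbon-carbon double bond and a link from O6 to boron: C2 is now a methylene end, C4 bears C2, O6 and the ethyl group, and B3 bears three oxygens and no carbon.

Electronic energies in the gas phase, barriers from the reactant at its lowest located minimum; both levels on geometries from B3LYP-D3(BJ)/def2-SVP. From M06-2X/def2-TZVP to ωB97M-V/def2-TZVP this step's barrier goes from 27.1 kcal/mol to 27.7 kcal/mol: by +0.6 kcal/mol. That move has a median of +0.5 kcal/mol in its class (50 steps computed alike) and runs from +0.1 kcal/mol to +1.0 kcal/mol in eight of ten: this step lies inside that span. A small median move, +0.5 kcal/mol: what counts on a next step of this class computed alike is the allowance, 0.5 kcal/mol around the barrier at M06-2X/def2-TZVP with the median added: it held in eight of ten or more of these steps. For this step too the sum came within the allowance: 27.6 kcal/mol, 0.1 kcal/mol from its barrier at ωB97M-V/def2-TZVP; taken as it is, the barrier at M06-2X/def2-TZVP misses that at ωB97M-V/def2-TZVP by 0.6 kcal/mol; this step is one of the 50 steps counted.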